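The 3-chlorophenyl member is drawn as `C[C:5](=O)[O:6]/[C:8](C)=[N:4]/c1cccc(Cl)c1>>C[C:5](=O)[N:4](c1cccc(Cl)c1)[C:8](C)=[O:6]`, the methoxymethyl member as `COC/[N:4]=[C:8](\C)[O:6][C:5](C)=O>>COC[N:4]([C:8](C)=[O:6])[C:5](C)=O`. The two reactions shown share their class: either one, taken from left to right as drawn, is a Mumm rearrangement.

The single change between the two structures is the group on N4: a 3-chlorophenyl ring in the 3-chlorophenyl member, a methoxymethyl group in the methoxymethyl member. On the left-hand side of each reaction, O6 bridges two carbons: C5, which belongs to an acetyl group, and C8, which bears a methyl group and is double-bonded to N4. N4 there has two neighbours, C8 and the varied group. On the right-hand side, N4 has three neighbours: C5, C8 and the varied group. C5 and C8 are there the carbonyl carbons of two acetyl groups, with O6 the carbonyl oxygen on C8. The N4-C5 bond is new on the right-hand side, and the O6-C5 bond is gone. C8-O6 rises to a double bond, and C8-N4 drops to a single bond. On both sides the varied group stands directly on N4, an atom whose bonds change. In the 3-chlorophenyl member a ring carbon is the attached atom, and the chlorine stands further off, at the meta position. In the methoxymethyl member a methylene carbon is the attached atom, and the ether oxygen and its methyl group stand further off.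

The four reaction energies are electronic energies, computed at B3LYP-D3(BJ)/def2-SVP; the four numbers rest on the structures optimised in the gas phase; reaction energies are ranked with their signs, the more negative being the lower, and not ranked at 1.0 kcal/mol or less apart; either member's reaction energy is a difference between the reactant and the product, each at its lowest located minimum: right-hand side less left-hand side. For the reaction energy in the gas phase the calculation returns -13.8 kcal/mol for the 3-chlorophenyl member and -20.4 kcal/mol for the methoxymethyl member, so that the methoxymethyl member lies 6.6 kcal/mol lower. In a conductor-like polarizable continuum model of acetonitrile the 3-chlorophenyl member shows a reaction energy of -15.0 kcal/mol, the methoxymethyl member one of -20.5 kcal/mol; the two differ by 5.5 kcal/mol, with the methoxymethyl member the lower. The difference, the methoxymethyl member's reaction energy less the 3-chlorophenyl member's, is what a formal exchange would cost or give: the methoxymethyl member's reaction forwards together with the 3-chlorophenyl member's backwards. On going from the gas phase to the conductor-like model of acetonitrile the reaction energy of the 3-chlorophenyl member shifts by -1.2 kcal/mol, the one of the methoxymethyl member by -0.1 kcal/mol; the difference reads -6.6 kcal/mol in the gas phase and -5.5 kcal/mol in the conductor-like model of acetonitrile and so changes by 1.1 kcal/mol. The count for this class covers 141 pairs built from 117 reactions: the median shift of a reaction energy is 0.9 kcal/mol in size, the median change of a difference 0.7 kcal/mol; eight in ten differences change by 1.1 kcal/mol or less; ranking is possible in the gas phase for 100 pairs: in the conductor-like model of acetonitrile the ranking comes out the same in 96, opposite in none, too close to call in 4; this pair was itself counted for the class. If a further pair from the class is to be judged, the difference in the gas phase is kept as the estimate in the conductor-like model of acetonitrile, with 1.1 kcal/mol either way covering eight cases out of ten; in 96 of the 100 ranked pairs the lower member stays the same; one reaction energy alone shifts by 0.9 kcal/mol in the median, more than the 0.7 kcal/mol of a difference but short of double; the accuracy of the continuum model is not what these counts test. Held against that rule, this pair's difference changes by 1.1 kcal/mol, within the rule's 1.1 kcal/mol; the ranking is the same both times: the methoxymethyl member lies lower in the gas phase and in the conductor-like model of acetonitrile.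

How often such an estimate holds was counted on some computed cases of the class; for further cases it may hold less often.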